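Let us begin with what the forecaster could see: the structures, the bonds that change, the level, the medium and the question asked. It could see no number of the calculation. We put the step on the board: `CS[C:10]1=[CH:5][C@:6]2(Cl)[C:9](=O)[O:11][C@H:4]1[CH:8]=[CH:7]2>>O=[C:9]=[O:11].CS[c:10]1[cH:4][cH:8][cH:7][c:6](Cl)[cH:5]1`. As drawn, from left to right, this step is a retro-Diels-Alder loss of carbon dioxide from the bicyclic adduct of a 2-pyrone and an alkyne.

Let us read the left side. C4 and C6 are the bridgeheads of the bicycle, and three bridges join them: C5 and C10, C7 and C8, and the lactone pair C9 and O11. C10 carries the methylthio group, C6 carries the chlorine, and C9 carries the carbonyl oxygen. C6-C9 and C4-O11 are the two bonds that break, and both run to the lactone bridge. On the right side stand carbon dioxide and a benzene ring with the chlorine and the methylthio group.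

The forecaster reasoned that the new benzene ring and the release of carbon dioxide should make the step strongly exergonic. It concluded that the transition state should be early, with both breaking bonds only moderately stretched. The forecaster argued that the sulfur lone pair should help C4-O11 to stretch, which is probably mistaken, since from C10 that lone pair donates to C5 and not to C4. It thought that the chlorine at C6 would give less help to C6-C9. It expected C4-O11 to be the longer of the two at the transition state. It guessed a figure for the barrier from the bicyclic skeleton and the payoff of the new ring.

Now we open the calculation and take the bonds one at a time, starting with the carbon-carbon bond. The calculation has C6-C9 at 1.57 Å at the reactant end of the path, and then C6-C9 at 1.83 Å at the transition state. The forecast of 2.05 Å for C6-C9 was 0.22 Å too long.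

The carbon-oxygen bond comes next. The computed path has C4-O11 at 1.46 Å at the reactant end of the path, and then C4-O11 at 1.88 Å at the transition state. The forecast of 2.20 Å for C4-O11 was 0.32 Å too long.

For the next question we need a yardstick. The bond orders are of Wiberg's kind, in the IAO basis and the charges are IAO charges, at B3LYP-D3(BJ)/def2-SVP. On that yardstick we read a C6-C9 bond order of 0.57 at the transition state and a C4-O11 bond order of 0.47. In the lactone bridge we find an O11-C9 bond order of 1.41. Around the ring we write down a C5-C10 bond order of 1.64, a C7-C8 bond order of 1.69 and a C8-C4 bond order of 1.17. Counted as progress, C6-C9 has made 35% of its change in bond order, and C4-O11 has made 48% of its change in bond order. The two breaking bonds have made 41% of their change in bond order on average. On where the saddle point sits along the path, the blind forecast that the transition state would be early does not hold: the saddle point is central. Along the path the bonds change in one stage.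

Now we turn to the energies. Barriers are counted from the minimum at the reactant end of the path; unless something else is named they are given in free energy (harmonic, 1 M), in the gas phase, at ωB97M-V/def2-TZVP//B3LYP-D3(BJ)/def2-SVP. For the whole step the calculation gives a reaction energy in free energy (harmonic, 1 M) between the minima at the two ends of the path at ωB97M-V/def2-TZVP//B3LYP-D3(BJ)/def2-SVP in the gas phase that comes to -54.7 kcal/mol. One question on the surrounding medium comes next. Going from the gas phase to the SMD (solvation model based on density) continuum model of acetonitrile at B3LYP-D3(BJ)/def2-SVP, in electronic energy, moves the barrier, counted from the reactant at its lowest located minimum, by 0.6 kcal/mol, which counts as about the same. Going from the gas phase to the SMD (solvation model based on density) continuum model of toluene at B3LYP-D3(BJ)/def2-SVP, in electronic energy, moves the barrier, counted from the reactant at its lowest located minimum, by 0.3 kcal/mol, which counts as about the same.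

Now for the climb itself. Keeping the structures of the saddle point and of the minima on both sides as B3LYP-D3(BJ)/def2-SVP gave them, the barrier in free energy (harmonic, 1 M) above the minimum at the reactant end of the path in the gas phase is 14.1 kcal/mol at B3LYP-D3(BJ)/def2-SVP, 19.1 kcal/mol at M06-2X/def2-TZVP, 19.3 kcal/mol at ωB97X-D/def2-SVP, 17.8 kcal/mol at ωB97X-D/def2-TZVP and 19.1 kcal/mol at ωB97M-V/def2-TZVP. The blind forecast of 23.0 kcal/mol for the barrier in free energy (harmonic, 1 M) above the minimum at the reactant end of the path at ωB97M-V/def2-TZVP//B3LYP-D3(BJ)/def2-SVP in the gas phase was 3.9 kcal/mol too high.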